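`CS(=O)(=O)[N:5]=[N+:8]=[N-:4].C1CC1[CH:1]=[CH2:3]`

Two bonds have to form, N5-C3 and N4-C1, in the reaction `CS(=O)(=O)[N:5]=[N+:8]=[N-:4].C1CC1[CH:1]=[CH2:3]>>CS(=O)(=O)[N:5]1[N:8]=[N:4][C@@H:1](C2CC2)[CH2:3]1`. C3-C1 drops to a single bond, and N5-N8 drops to a single bond as well. As drawn, from left to right, this step is a 1,3-dipolar cycloaddition of an azide to an alkene.

Reading the drawing atom by atom, N5 carries the sulfonyl group, N8 is the central nitrogen and N4 is the terminal one. On the alkene, C1 carries the cyclopropyl group and C3 is the methylene end. The product holds a ring of five atoms: N5, N8, N4, C1 and C3.

How high is the saddle point between these structures, and how many numbers can the word barrier stand for? A starting convention comes in here: unless the sentence names something else, read every energy as electronic energy at ωB97M-V/def2-TZVP on geometries from B3LYP-D3(BJ)/def2-SVP in the gas phase and every barrier as measured from the separated molecules. On that footing, the calculation arrives at a barrier of 19.9 kcal/mol at ωB97M-V/def2-TZVP//B3LYP-D3(BJ)/def2-SVP in the gas phase, in electronic energy, above the separated molecules.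

What becomes of this number when the vibrations enter? The first correction brings a barrier of 21.1 kcal/mol at ωB97M-V/def2-TZVP//B3LYP-D3(BJ)/def2-SVP in the gas phase, in electronic energy with zero-point energy, above the separated molecules. Enthalpy stands at a barrier of 20.4 kcal/mol at ωB97M-V/def2-TZVP//B3LYP-D3(BJ)/def2-SVP in the gas phase, in enthalpy, above the separated molecules. Free energy comes next, with a barrier of 33.9 kcal/mol at ωB97M-V/def2-TZVP//B3LYP-D3(BJ)/def2-SVP in the gas phase, in free energy (harmonic, 1 atm), above the separated molecules.

What does the handling of soft vibrations do? The treatment of low modes after Grimme gives each vibration an entropy between that of a harmonic oscillator and that of a free rotor, closer to the rotor the softer the vibration, while zero-point energy and enthalpy stay harmonic. That treatment yields a barrier of 34.6 kcal/mol at ωB97M-V/def2-TZVP//B3LYP-D3(BJ)/def2-SVP in the gas phase, in free energy (low modes after Grimme, 1 atm), above the separated molecules.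

And the standard state? The harmonic treatment now stands at a barrier of 32.1 kcal/mol at ωB97M-V/def2-TZVP//B3LYP-D3(BJ)/def2-SVP in the gas phase, in free energy (harmonic, 1 M), above the separated molecules. The treatment of the low modes comes to a barrier of 32.7 kcal/mol at ωB97M-V/def2-TZVP//B3LYP-D3(BJ)/def2-SVP in the gas phase, in free energy (low modes after Grimme, 1 M), above the separated molecules.

Does the barrier depend on the method, with the structures held in place? Side by side, one set of structures, the saddle point and the minima on both sides as optimised at B3LYP-D3(BJ)/def2-SVP, gives a barrier in electronic energy above the separated molecules in the gas phase of 13.0 kcal/mol at B3LYP-D3(BJ)/def2-SVP, 19.7 kcal/mol at B3LYP/6-31G(d), 11.7 kcal/mol at B3LYP-D3(BJ)/6-31G(d), 13.3 kcal/mol at PBE0-D3(BJ)/def2-SVP and 19.9 kcal/mol at ωB97M-V/def2-TZVP. Three of these can be read against the level of the geometries. In the first comparison, set against B3LYP-D3(BJ)/def2-SVP, B3LYP/6-31G(d)//B3LYP-D3(BJ)/def2-SVP raises the barrier, counted from the separated molecules, by 6.7 kcal/mol; both barriers are in electronic energy in the gas phase. In the second, set against B3LYP-D3(BJ)/def2-SVP, B3LYP-D3(BJ)/6-31G(d)//B3LYP-D3(BJ)/def2-SVP lowers the barrier, counted from the separated molecules, by 1.3 kcal/mol; both barriers are in electronic energy in the gas phase. In the third, set against B3LYP-D3(BJ)/def2-SVP, PBE0-D3(BJ)/def2-SVP//B3LYP-D3(BJ)/def2-SVP moves the barrier, counted from the separated molecules, by 0.3 kcal/mol: the two values count as about the same; both barriers are in electronic energy in the gas phase.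

How does a continuum solvent model move the barrier? Two models and two solvents make four cases, and the first pair shares one solvent. At B3LYP-D3(BJ)/def2-SVP, in electronic energy, a conductor-like polarizable continuum model of acetonitrile in place of the gas phase raises the barrier, counted from the separated molecules, by 1.7 kcal/mol. At B3LYP-D3(BJ)/def2-SVP, in electronic energy, the SMD (solvation model based on density) continuum model of acetonitrile in place of the gas phase moves the barrier, counted from the separated molecules, by 0.3 kcal/mol: the two values count as about the same. The second pair shares the other solvent. At B3LYP-D3(BJ)/def2-SVP, in electronic energy, a conductor-like polarizable continuum model of toluene in place of the gas phase moves the barrier, counted from the separated molecules, by 1.0 kcal/mol: the two values count as about the same. At B3LYP-D3(BJ)/def2-SVP, in electronic energy, the SMD (solvation model based on density) continuum model of toluene in place of the gas phase moves the barrier, counted from the separated molecules, by 0.2 kcal/mol: the two values count as about the same.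

Where does the step lead, once the ring has closed? The step has a reaction energy of -23.8 kcal/mol at ωB97M-V/def2-TZVP//B3LYP-D3(BJ)/def2-SVP in the gas phase, in electronic energy, between the minima at the two ends of the path. It has a reaction energy of -17.5 kcal/mol at B3LYP-D3(BJ)/def2-SVP in the gas phase, in electronic energy, between the minima at the two ends of the path.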